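What does it cost this radical to reach its own allyl group? The step as drawn: `c1(OC)ccc(C(=O)N(c2[c:6]nn(c2)Cc2c(C)onc2C)C[CH:2]=[CH2:8])cc1>>O=C(N1c2[c:6](nn(Cc3c(C)onc3C)c2)[CH2:8][CH:2]C1)c1ccc(cc1)OC`. What happens here is an attack of an aryl radical on an allyl group that makes a six-membered ring.

Start with the reactant. C6 is the radical carbon, a member of a five-membered ring with two adjacent nitrogens. One neighbour of C6 is the bare ring nitrogen. The other is the ring carbon that carries the amide nitrogen. That amide nitrogen bears a para-methoxybenzoyl group and the allyl group, whose double bond is C8-C2, with C8 as the methylene end. The second ring nitrogen carries a methylene linked to a dimethylisoxazole.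

One new bond has to form: C8-C6. C8-C2 becomes single, and in the product C2 is the radical carbon. Count round the new ring in the product: the amide nitrogen, three carbons of the former allyl group and two carbons of the five-membered ring make six atoms.

How close are the two carbons at the saddle point, and how much has the double bond given way there? The saddle point shows C8-C6 of length 2.32 Å at the saddle and C8-C2 at 1.35 Å at the saddle. Set beside these stands C8-C2 at 1.32 Å in the path's first minimum. The product has a C8-C6 separation of 1.49 Å at the product end of the path and C8-C2 at 1.49 Å at the product end.

And the energy? For the numbers that answer this, gas-phase electronic energy is meant, measured from the reactant-side minimum. Both geometries and energies were computed with OrbMol v2, a neural network potential. In the calculation, the ring closure faces a barrier that comes to 4.7 kcal/mol. The step comes out with a -43.8 kcal/mol reaction energy from one end of the path to the other. The barrier is that of one starting conformer. The potential was trained to match ωB97M-V in def2-TZVPD.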